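Bonds first. The drawing is `CC[C+]([CH:8]=[CH2:3])[C:9](Cl)=[CH2:4]>>CCC1=[C:9](Cl)[CH2:4][CH2:3][CH+:8]1`. I have to make C3-C4, and I have to break nothing. C3 is the terminal carbon on C8. C4 is the terminal carbon on C9, and C9 carries the chlorine. C3-C8 drops to a single bond. C9-C4 drops to a single bond. The bond between C9 and the carbon bearing the ethyl group rises to a double bond. The positive charge is drawn on the carbon bearing the ethyl group on the left, and on C8 on the right. The product holds a five-membered ring. The step drawn here, read from left to right, is a 4 pi electrocyclic ring closure of a pentadienyl cation.

How high is the climb to the saddle point? And when I say the barrier, which number do I mean? I will fix one convention, then change one thing at a time. Energies are given in electronic energy at ωB97M-V/def2-TZVP//B3LYP-D3(BJ)/def2-SVP in the gas phase, unless something else is named, and a barrier is counted from the reactant at its lowest located minimum. I start from the bare number. The climb comes out as a 5.0 kcal/mol barrier in electronic energy above the reactant at its lowest located minimum at ωB97M-V/def2-TZVP//B3LYP-D3(BJ)/def2-SVP in the gas phase.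

Now I walk through the kinds of energy. Zero-point energy is my next stop, and there I write down a 4.9 kcal/mol barrier in electronic energy with zero-point energy above the reactant at its lowest located minimum at ωB97M-V/def2-TZVP//B3LYP-D3(BJ)/def2-SVP in the gas phase. Enthalpy comes next, with a 4.4 kcal/mol barrier in enthalpy above the reactant at its lowest located minimum at ωB97M-V/def2-TZVP//B3LYP-D3(BJ)/def2-SVP in the gas phase. Going from electronic energy to enthalpy at B3LYP-D3(BJ)/def2-SVP in the gas phase moves the barrier, counted from the reactant at its lowest located minimum, by 0.6 kcal/mol, which counts as about the same.

The free energy of activation is the gap in Gibbs energy between the transition state and the reactant, the quantity that enters a rate expression. With harmonic modes I get a 5.3 kcal/mol barrier in free energy (harmonic, 1 atm) above the reactant at its lowest located minimum at ωB97M-V/def2-TZVP//B3LYP-D3(BJ)/def2-SVP in the gas phase. Going from electronic energy to free energy (harmonic, 1 atm) at B3LYP-D3(BJ)/def2-SVP in the gas phase moves the barrier, counted from the reactant at its lowest located minimum, by 0.3 kcal/mol, which counts as about the same. I change the treatment of the low modes, and I note a 5.3 kcal/mol barrier in free energy (low modes after Grimme, 1 atm) above the reactant at its lowest located minimum at ωB97M-V/def2-TZVP//B3LYP-D3(BJ)/def2-SVP in the gas phase. The standard state is the last switch. For the harmonic treatment I note a 5.3 kcal/mol barrier in free energy (harmonic, 1 M) above the reactant at its lowest located minimum at ωB97M-V/def2-TZVP//B3LYP-D3(BJ)/def2-SVP in the gas phase. For the treatment after Grimme I note a 5.3 kcal/mol barrier in free energy (low modes after Grimme, 1 M) above the reactant at its lowest located minimum at ωB97M-V/def2-TZVP//B3LYP-D3(BJ)/def2-SVP in the gas phase.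

Now I hold the geometries fixed and change the method. What does each method give? On the geometries optimised at B3LYP-D3(BJ)/def2-SVP, the saddle point's and those of the minima on both sides, the barrier in electronic energy above the reactant at its lowest located minimum in the gas phase comes to 5.4 kcal/mol at B3LYP-D3(BJ)/def2-SVP, 5.6 kcal/mol at M06-2X/def2-TZVP, 5.9 kcal/mol at ωB97X-D/6-311+G(d,p) and 5.0 kcal/mol at ωB97M-V/def2-TZVP. And measured against the method of the geometry itself? In electronic energy in the gas phase, the change from B3LYP-D3(BJ)/def2-SVP to M06-2X/def2-TZVP//B3LYP-D3(BJ)/def2-SVP moves the barrier, counted from the reactant at its lowest located minimum, by 0.2 kcal/mol, which counts as about the same. In electronic energy in the gas phase, the change from B3LYP-D3(BJ)/def2-SVP to ωB97X-D/6-311+G(d,p)//B3LYP-D3(BJ)/def2-SVP moves the barrier, counted from the reactant at its lowest located minimum, by 0.5 kcal/mol, which counts as about the same.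

Where does the step lead? The step has a reaction energy of -29.9 kcal/mol in electronic energy between the minima at the two ends of the path at B3LYP-D3(BJ)/def2-SVP in the gas phase. The same step shows a reaction energy of -32.5 kcal/mol in electronic energy between the minima at the two ends of the path at ωB97M-V/def2-TZVP//B3LYP-D3(BJ)/def2-SVP in the gas phase.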